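The forecaster had only the drawn structures, the list of bonds that change, and the method to be used. It had no geometry, no energy and no orbital from the calculation. What can be read off the drawing is this: partner A is `[CH2:7]=[CH:1][C:5](=[CH2:9])S(C)(=O)=O`, which bears C1, C5, C7 and C9, and partner B is `[CH2:3]=[CH2:8]`, which bears C3 and C8. In partner A the methylsulfonyl group stands on C5, an inner carbon of the four-carbon chain that runs C7, C1, C5, C9. The methylene end C9 is joined directly to C5, and the other methylene end, C7, is one carbon further away, on C1. Two new bonds close the ring: C7-C3 forms and C9-C8 forms. C7-C1, C5-C9 and C3-C8 each drop to a single bond, and C1-C5 rises to a double bond. The product `CS(=O)(=O)C1=CCCCC1` is a six-membered ring with the sulfonyl group on a carbon of its double bond.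

From this the forecaster reasoned toward a barrier. It thought that the sulfonyl group would pull electron density out of the four-carbon partner and make it a poorer match for a plain, unactivated alkene. It expected the loss of free motion on joining two molecules to add to the cost, so the barrier should come out above that of the unsubstituted parent pair.

On the two new bonds, the forecaster argued that the ends of the chain should differ. It pictured C9, next to the sulfonyl-bearing carbon, as the poorer nucleophile and the more encumbered end, so the bond there would be the longer one at the saddle point. C7, on the remote arm, was expected to bond somewhat sooner. The forecaster assumed that the difference would stay small, since the two-carbon partner is symmetric.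

On the look of the transition state, the forecaster judged that the driving force in free energy would not be great and that the barrier would be high, so the saddle point should lie about midway between the two sides.

Now to the optimised saddle point, where the reacting atoms form a ring of six and the path runs in one stage. The bond on the remote arm comes out with C7-C3 at 2.37 Å at the transition state. The forecast of 2.22 Å for C7-C3 came out 0.15 Å too short, which counts as a hit. On the side of the sulfonyl-bearing carbon the structure has C9-C8 at 2.21 Å. For this second contact, the forecast of 2.30 Å for C9-C8 came out 0.09 Å too long, which counts as a hit. Set side by side, C7-C3 at the transition state, 2.37 Å, is longer than C9-C8, 2.21 Å. The forecast that C9-C8 would be the longer bond, with C7 bonding sooner, does not hold. At the other end of the path the ring holds C7-C3 at 1.53 Å at the product end of the path and C9-C8 at 1.53 Å.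

The next question is what it costs to get there. A word on conventions: energies are given in free energy (harmonic, 1 atm) at B3LYP-D3(BJ)/def2-SVP in the gas phase, unless something else is named, and a barrier is counted from the separated molecules. Bending the two molecules into the shape they have at the saddle point takes an electronic distortion energy of partner A of 17.6 kcal/mol at B3LYP-D3(BJ)/def2-SVP in the gas phase. For the other molecule the calculation finds an electronic distortion energy of partner B of 6.3 kcal/mol at B3LYP-D3(BJ)/def2-SVP in the gas phase. Against these stands an electronic interaction energy of -12.9 kcal/mol between the two distorted partners at the transition state at B3LYP-D3(BJ)/def2-SVP in the gas phase. The result is a barrier in electronic energy above the separated molecules at B3LYP-D3(BJ)/def2-SVP in the gas phase that comes to 11.1 kcal/mol. With the thermal terms included, the computed profile shows a barrier in free energy (harmonic, 1 atm) above the separated molecules at B3LYP-D3(BJ)/def2-SVP in the gas phase that comes to 24.2 kcal/mol. As to the height, the blind forecast of 32.0 kcal/mol for the barrier in free energy (harmonic, 1 atm) above the separated molecules at B3LYP-D3(BJ)/def2-SVP in the gas phase came out 7.8 kcal/mol too high. The ring closure as a whole comes with a -34.6 kcal/mol reaction energy in free energy (harmonic, 1 atm) between the separate, relaxed molecules of the two sides at B3LYP-D3(BJ)/def2-SVP in the gas phase. At this level, that is a greater driving force than the forecaster expected.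

What remains is how far the bonding has come at the top of the path. Here charges are IAO charges and bond orders are Wiberg bond orders in the IAO basis. In these terms C7-C3 has made 30% of its change in bond order at the transition state, and C9-C8 has made 36% of its change in bond order. In summary form, on average the two forming bonds stand at 33% of their change in bond order. Concerning the place of the saddle point along the path, the blind forecast that the transition state would be central does not hold: the saddle point is early.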